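The dimethoxymethyl member: `COC(OC)[N+:3]([B-:9](F)(F)[CH2:8][CH:6]=[CH2:5])=[CH2:1]>>COC(OC)[N:3]([B:9](F)F)[CH2:1][CH2:5][CH:6]=[CH2:8]`

The isopropyl member: `CC(C)[N+:3]([B-:9](F)(F)[CH2:8][CH:6]=[CH2:5])=[CH2:1]>>CC(C)[N:3]([B:9](F)F)[CH2:1][CH2:5][CH:6]=[CH2:8]`

Each of the two reactions drawn here, read from left to right, is a transfer of the allyl group from boron to the imine carbon within the adduct of an allylborane with an imine, over a ring of six, giving an aminoborane.

The single change between the two structures is the group on N3: a dimethoxymethyl group in the dimethoxymethyl member, where one carbon bears a hydrogen and two methoxy groups, and an isopropyl group in the isopropyl member, where one carbon bears a hydrogen and two methyl groups. Everything else is common to both reactants. B9 is formally negative and carries two fluorines and an allyl group, attached through its methylene carbon C8; C6 links C8 to the terminal alkene carbon C5. N3 is formally positive, is bonded to B9 and is double-bonded to the methylene carbon C1. In both reactions the new bond C5-C1 forms and C8-B9 breaks. C6-C8 rises to a double bond, while C5-C6 and N3-C1 each drop to a single bond. The changed group thus sits on a reacting atom that keeps all its neighbours, next to C1, which gains a bond, and next to B9, which loses one. Each product is a neutral aminoborane: N3 carries the changed group, a difluoroboryl group at B9, and a chain running through C1 and C5 to the terminal alkene C6-C8.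

Two barriers that lie 1.0 kcal/mol or less apart count as too close to call; every barrier below is an electronic energy in the gas phase; both levels use one set of geometries, optimised at B3LYP-D3(BJ)/def2-SVP; both members' barriers are counted from the reactant at its lowest located minimum. Each member's transition state is a boat; the chair paths are not compared here.

At M06-2X/def2-TZVP one finds a barrier of 13.4 kcal/mol for the dimethoxymethyl member and of 15.5 kcal/mol for the isopropyl member; the gap is 2.1 kcal/mol, and the lower barrier is the dimethoxymethyl member's.

The dimethoxymethyl member comes to a barrier of 14.2 kcal/mol at ωB97M-V/def2-TZVP, the isopropyl member to one of 16.8 kcal/mol; the dimethoxymethyl member's is the lower by 2.6 kcal/mol.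

Going from M06-2X/def2-TZVP to ωB97M-V/def2-TZVP, the barrier of the dimethoxymethyl member moves by +0.8 kcal/mol, that of the isopropyl member by +1.3 kcal/mol; taken as the isopropyl member's barrier less the dimethoxymethyl member's, the gap is +2.1 kcal/mol at M06-2X/def2-TZVP and +2.6 kcal/mol at ωB97M-V/def2-TZVP, a move of 0.5 kcal/mol.

For the 101 pairs counted in this class, which 97 reactions make up, the sizes of the moves have these medians: 0.9 kcal/mol for a barrier, 0.2 kcal/mol for a gap; for eight of ten gaps the move is 0.4 kcal/mol or less; 78 of the pairs have a gap that is called at M06-2X/def2-TZVP: at ωB97M-V/def2-TZVP the order is kept in 76 of these, turned round in none and too close to call in 2; this pair is among those counted.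

Turning to a further pair of the class, the gap at M06-2X/def2-TZVP stands for the gap at ωB97M-V/def2-TZVP, give or take 0.4 kcal/mol in eight cases of ten; the barriers themselves move at least twice as far: 0.9 kcal/mol in the median against 0.2 kcal/mol; none of these numbers says how accurate either level is.

For this pair the gap's move is 0.5 kcal/mol: beyond the 0.4 kcal/mol that covers eight cases of ten; the pair's order holds: the dimethoxymethyl member has the lower barrier at M06-2X/def2-TZVP and at ωB97M-V/def2-TZVP.

How often such an estimate holds was counted on some computed cases of the class; for further cases it may hold less often.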